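The step as drawn: `C[SiH2:3][O:4]/[CH:7]=[CH:2]\[C:8](C)=[O:6]>>C[SiH2:3][O:6]/[C:8](C)=[CH:2]\[CH:7]=[O:4]`. On the left, Si3 carries a methyl group and two hydrogens and sits on O4. O4 is joined to C7, which bears one hydrogen and is double-bonded to C2. C2 is joined to C8, which carries a methyl group and the carbonyl oxygen O6, so the free carbonyl on this side is a methyl ketone. On the right, silicon sits on O6, C8 keeps its methyl group and is double-bonded to C2, and C7 with O4 is an aldehyde.

As drawn, from left to right, this step is a 1,5-shift of a silyl group between the two oxygens of a silyl enol ether of a 1,3-dicarbonyl compound.

The bond O6-Si3 forms and O4-Si3 breaks in the same step. C8-C2 and C7-O4 rise to double bonds, while O6-C8 and C2-C7 drop to single bonds.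

The forecaster pictured silicon bonded to both oxygens at once at the saddle point. It reasoned that silicon would accept this readily because of its size and empty orbitals. It thought the carbon chain would hold the two oxygens at a convenient distance. The forecaster judged that the geometric cost would be modest. For the two ends, the forecaster reasoned that a ketone carbonyl would be more stabilized than an aldehyde carbonyl. It thought this would outweigh the gain from the extra alkyl group on the alkene. The product should therefore lie slightly above the reactant.

For the energies, what follows is electronic energy at ωB97M-V/def2-TZVP on geometries from B3LYP-D3(BJ)/def2-SVP in the gas phase wherever nothing else is named, with each barrier counted from the reactant at its lowest located minimum. The step has a barrier of 5.9 kcal/mol in electronic energy above the reactant at its lowest located minimum at ωB97M-V/def2-TZVP//B3LYP-D3(BJ)/def2-SVP in the gas phase.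

The blind forecast of 22.0 kcal/mol for the barrier in electronic energy above the reactant at its lowest located minimum at ωB97M-V/def2-TZVP//B3LYP-D3(BJ)/def2-SVP in the gas phase lies 16.1 kcal/mol over the calculated value.

A second starting point is the minimum where the path itself begins. Counting from there gives a barrier of 5.9 kcal/mol in electronic energy above the minimum at the reactant end of the path at ωB97M-V/def2-TZVP//B3LYP-D3(BJ)/def2-SVP in the gas phase.

Now keep the structures and change the method. Keeping the structures of the saddle point and of the minima on both sides as B3LYP-D3(BJ)/def2-SVP gave them, the barrier in electronic energy above the reactant at its lowest located minimum in the gas phase is 6.0 kcal/mol at B3LYP-D3(BJ)/def2-SVP, 6.6 kcal/mol at B3LYP-D3(BJ)/def2-TZVP, 7.2 kcal/mol at M06-2X/def2-TZVP and 5.9 kcal/mol at ωB97M-V/def2-TZVP. For the same functional with the other basis set, in electronic energy in the gas phase, the change from B3LYP-D3(BJ)/def2-SVP to B3LYP-D3(BJ)/def2-TZVP//B3LYP-D3(BJ)/def2-SVP moves the barrier, counted from the reactant at its lowest located minimum, by 0.5 kcal/mol, which counts as about the same. With a change of functional as well, in electronic energy in the gas phase, the change from B3LYP-D3(BJ)/def2-SVP to M06-2X/def2-TZVP//B3LYP-D3(BJ)/def2-SVP raises the barrier, counted from the reactant at its lowest located minimum, by 1.2 kcal/mol.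

That leaves where the step leads. The step ends with a reaction energy in electronic energy between the minima at the two ends of the path at ωB97M-V/def2-TZVP//B3LYP-D3(BJ)/def2-SVP in the gas phase that comes to 0.7 kcal/mol. The calculation also holds a reaction energy in electronic energy between the minima at the two ends of the path at B3LYP-D3(BJ)/def2-SVP in the gas phase that comes to 0.4 kcal/mol. Beside them stands a reaction energy in electronic energy between the separate, relaxed molecules of the two sides at ωB97M-V/def2-TZVP//B3LYP-D3(BJ)/def2-SVP in the gas phase that comes to 0.7 kcal/mol.

The blind forecast of 2.0 kcal/mol for the reaction energy in electronic energy between the separate, relaxed molecules of the two sides at ωB97M-V/def2-TZVP//B3LYP-D3(BJ)/def2-SVP in the gas phase lies 1.3 kcal/mol over the calculated value and counts as a hit.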